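`N#C[C:8]#[N+:2][N-:5]c1ccccc1.C1COC([C:4]#[N:3])O1`

Two bonds have to be made, C8-N3 and N5-C4, and no pair of atoms bonded in the drawing has to come apart: `N#C[C:8]#[N+:2][N-:5]c1ccccc1.C1COC([C:4]#[N:3])O1>>N#C[c:8]1[n:2][n:5](-c2ccccc2)[c:4](C2OCCO2)[n:3]1`. The step drawn here, read from left to right, is a 1,3-dipolar cycloaddition of a nitrile imine to a cyano group.

Check the drawing before trusting any label. One reactant, `N#C[C:8]#[N+:2][N-:5]c1ccccc1`, holds a chain of C8, N2 and N5: C8 is triply bonded to N2, N2 carries a formal plus charge, and N5 carries a formal minus charge. A cyano group stands on C8 and a phenyl ring on N5. The other reactant, `[N:3]#[C:4]C1OCCO1`, holds the triple bond N3-C4. Its saturated ring has five atoms, two of them oxygen. A carbon of that ring carries C4.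

The product, `N#C[c:8]1[n:3][c:4](C2OCCO2)[n:5](-c2ccccc2)[n:2]1`, has a new five-membered ring with three nitrogens and two carbons. Walking round that new ring gives C8, N2, N5, C4, N3 and C8 again. The cyano group is still on C8, the phenyl ring still on N5, and the oxygen-bearing ring still on C4. The drawing settles the atoms and leaves the path open.

The terms come first: the level is B3LYP-D3(BJ)/def2-SVP in the gas phase, the energies are given in electronic energy and a barrier is counted from the complex of the two partners, unless something else is named. Likewise, the charges are IAO charges and the bond orders are of Wiberg's kind, in the IAO basis.

Where on the path does the transition state lie? 24% of the stretch of the path in which the bonds change lies before the transition state. Now the atoms. How far is C8 from N3 near the crest, and N5 from C4? 25% into the stretch of the path in which the bonds change, the electronic energy at B3LYP-D3(BJ)/def2-SVP in the gas phase stands at 8.8 kcal/mol above the complex of the two partners; C8-N3 is 2.11 Å long (bond order 0.27), N5-C4 is 2.31 Å long (0.19). How high is the crest? The calculation gives a barrier of 8.8 kcal/mol above the complex of the two partners, in electronic energy at B3LYP-D3(BJ)/def2-SVP in the gas phase. Beside it stands a barrier of 9.4 kcal/mol above the complex of the two partners, in electronic energy at ωB97M-V/def2-TZVP//B3LYP-D3(BJ)/def2-SVP in the gas phase. Early or late, by the bond orders? Early or late is judged here by the bond orders: on average the two forming bonds have come 17% of their way at the transition state (early under 40%, late over 60%), which makes it early; the place on the way, in per cent of the stretch, is a second measure.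

Now the order of the two new bonds. Do C8-N3 and N5-C4 form in concert, or one after the other? Along the path N5-C4 lags behind C8-N3. Where does each bond pass its midpoint? C8-N3 is half changed at 46% of the stretch of the path in which the bonds change, and N5-C4 is half changed at 64% of that stretch. Along the path the bonds change in one stage.

The lengths still have to be checked. What do C8 and N3, and N5 and C4, show beyond the crest? 74% into the stretch of the path in which the bonds change, the electronic energy at B3LYP-D3(BJ)/def2-SVP in the gas phase stands at 29.2 kcal/mol below the complex of the two partners; C8-N3 is 1.43 Å long (bond order 1.11), N5-C4 is 1.84 Å long (0.77). The path goes on beyond the point at 74% of that stretch: the energy there is still 44.7 kcal/mol above the minimum at the product end of the path. The step has a reaction energy that comes to -73.9 kcal/mol between the minima at the two ends of the path, in electronic energy at B3LYP-D3(BJ)/def2-SVP in the gas phase.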